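`C[Si:2](C)(C)[C:6](C1CCCC1)=[O:4]`

Si2-O4 forms and Si2-C6 breaks in the reaction `C[Si:2](C)(C)[C:6](C1CCCC1)=[O:4]>>C[Si:2](C)(C)[O:4][C:6]C1CCCC1`. The step drawn here, read from left to right, is a 1,2-shift of silicon from carbon to oxygen in an acylsilane. The reactant is a neutral molecule with a single carbonyl group. Its carbonyl carbon, C6, carries three substituents as drawn: the doubly bonded oxygen O4, the silicon atom Si2, and a cyclopentyl group attached through one ring carbon. Si2 has four single bonds, three of them to methyl groups and one to C6, and the silicon with its methyl groups is a trimethylsilyl group. O4 is a terminal oxygen, bonded to C6 alone. The ring has five carbon atoms, all saturated, and it bears one substituent, the acyl carbon C6. Neither C6 nor O4 carries a hydrogen. Three bonds change, and all three lie among Si2, C6 and O4. The silicon atom keeps its three methyl groups as it passes from carbon to oxygen: Si2-C6 breaks and Si2-O4 forms in the same step. C6-O4 drops to a single bond. The bond from C6 to the cyclopentyl ring stays in place, as do the bonds from silicon to its methyl groups, and the ring itself is unchanged. New in the product is the silicon-oxygen bond: O4 now bears two single bonds, to Si2 and to C6, and C6 bears two bonds, to O4 and to the cyclopentyl ring, which makes it a neutral divalent carbon, a carbene as drawn.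

Counted from the reactant at its lowest located minimum: electronic energies, gas phase, geometries from B3LYP-D3(BJ)/def2-SVP throughout. At M06-2X/def2-TZVP this step's barrier is 30.4 kcal/mol, at ωB97M-V/def2-TZVP 30.0 kcal/mol: a move by -0.4 kcal/mol. That move has a median of -0.2 kcal/mol in its class (77 steps computed alike) and runs from -0.4 kcal/mol to 0.0 kcal/mol in eight of ten: this step lies at the lower edge of that span. The class's median move, -0.2 kcal/mol, is small: what counts on a next step of this class computed alike is the allowance: the barrier at M06-2X/def2-TZVP with the median added came within 0.2 kcal/mol of the barrier at ωB97M-V/def2-TZVP in eight of ten or more of these steps. This step's own sum, 30.2 kcal/mol, misses its barrier at ωB97M-V/def2-TZVP by 0.2 kcal/mol: within the allowance; with nothing added the two barriers lie 0.4 kcal/mol apart; this step is one of the 77 steps counted.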